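Five atoms make up the ring in which the bonds change at the saddle point of `CS(=O)(=O)[N:8]=[N+:6]=[N-:3].CC(=O)O[CH:7]=[CH2:5]>>CC(=O)O[C@@H:7]1[N:3]=[N:6][N:8](S(C)(=O)=O)[CH2:5]1`: N8, N6, N3, C7 and C5. The step drawn here, read from left to right, is a 1,3-dipolar cycloaddition of an azide to an alkene. What has to be known before a barrier for this step can be quoted? The structures come first. N8 carries the sulfonyl group, and N3 is the free end of the azide chain. On the other partner, C7 carries the acetate oxygen and C5 is the methylene end. N8-C5 and N3-C7 are the new bonds. C5-C7 drops to a single bond, and N8-N6 drops to a single bond.

A quoted barrier also needs a level. The saddle point and the minima on both sides were optimised at B3LYP-D3(BJ)/def2-SVP in the gas phase, and every other level here is a single point on those structures. Two questions stay open. How far does the number differ from level to level? And what part of it belongs to the dispersion term? The level is B3LYP-D3(BJ)/def2-SVP in the gas phase, the energies are given in electronic energy and a barrier is counted from the separated molecules, unless something else is named.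

A sceptic asks for the differences before the values. Take the basis set on its own: in the calculation, going from B3LYP-D3(BJ)/def2-SVP to B3LYP-D3(BJ)/6-31G(d)//B3LYP-D3(BJ)/def2-SVP, in electronic energy in the gas phase, lowers the barrier, counted from the separated molecules, by 1.6 kcal/mol. Next comes a level with another functional and another basis set, and there the calculation has it that going from B3LYP-D3(BJ)/def2-SVP to PBE0-D3(BJ)/def2-TZVP//B3LYP-D3(BJ)/def2-SVP, in electronic energy in the gas phase, raises the barrier, counted from the separated molecules, by 3.2 kcal/mol. What of the dispersion term alone? As computed, at B3LYP-D3(BJ)/def2-SVP, in electronic energy, the D3(BJ) dispersion term lowers the barrier, counted from the separated molecules, by 6.7 kcal/mol.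

Differences say nothing about where each value stands, so the barriers themselves are needed, in the same order. The computed starting value is a barrier of 14.8 kcal/mol above the separated molecules, in electronic energy at B3LYP-D3(BJ)/def2-SVP in the gas phase. With the other basis set, the calculation gives a barrier of 13.2 kcal/mol above the separated molecules, in electronic energy at B3LYP-D3(BJ)/6-31G(d)//B3LYP-D3(BJ)/def2-SVP in the gas phase. The third value in the series is a barrier of 18.0 kcal/mol above the separated molecules, in electronic energy at PBE0-D3(BJ)/def2-TZVP//B3LYP-D3(BJ)/def2-SVP in the gas phase. With the dispersion term left out, the computed figure is a barrier of 21.5 kcal/mol above the separated molecules, in electronic energy at B3LYP/def2-SVP//B3LYP-D3(BJ)/def2-SVP in the gas phase.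

One question remains: what separates the two ends of the step, level by level? The optimised structures yield a -26.1 kcal/mol reaction energy between the separate, relaxed molecules of the two sides, in electronic energy at B3LYP-D3(BJ)/def2-SVP in the gas phase. The second entry is a -28.1 kcal/mol reaction energy between the separate, relaxed molecules of the two sides, in electronic energy at B3LYP-D3(BJ)/6-31G(d)//B3LYP-D3(BJ)/def2-SVP in the gas phase. The third entry is a -28.5 kcal/mol reaction energy between the separate, relaxed molecules of the two sides, in electronic energy at PBE0-D3(BJ)/def2-TZVP//B3LYP-D3(BJ)/def2-SVP in the gas phase. The last computed entry, with the dispersion term left out, is a -20.0 kcal/mol reaction energy between the separate, relaxed molecules of the two sides, in electronic energy at B3LYP/def2-SVP//B3LYP-D3(BJ)/def2-SVP in the gas phase.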